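`Cl[C:4]#[N+:2][O-:8].c1coc([CH:9]=[S:6])n1`

Chlorine sits on C4, the carbon end of the nitrile oxide, and an oxazole ring sits on C9, the thiocarbonyl carbon, in the reaction `Cl[C:4]#[N+:2][O-:8].c1coc([CH:9]=[S:6])n1>>Cl[C:4]1=[N:2][O:8][C@@H:9](c2ncco2)[S:6]1`. As drawn, from left to right, this step is a 1,3-dipolar cycloaddition of a nitrile oxide to a thiocarbonyl group. On the left stand two separate molecules. One is the chlorine-bearing nitrile oxide, an open chain of C4, N2 and O8, with a triple bond between C4 and N2, a formal positive charge on N2 and a formal negative charge on O8. The other is a thioaldehyde: C9 bears one hydrogen and is double-bonded to S6, a terminal sulfur atom. The oxazole is joined to C9 through the ring carbon that lies between the ring oxygen and the ring nitrogen. On the right stands one molecule, built around a new five-membered ring of C4, N2, O8, C9 and S6, and it carries no formal charges. Two bonds form: C4-S6 joins the chlorine-bearing carbon to sulfur, and O8-C9 joins the oxygen to the oxazole-bearing carbon. The triple bond C4-N2 drops to a double bond, and the double bond S6-C9 drops to a single bond. C9 is a stereocentre in the product, drawn as one enantiomer. Throughout this class two molecules become one; both reaction energies are taken between the separate, relaxed molecules of the two sides, the reactant side's energy being taken off the product side's; the level is B3LYP-D3(BJ)/def2-SVP in the gas phase, for geometries and harmonic frequencies too. A correction of +3.0 kcal/mol leads from this step's reaction energy of -43.1 kcal/mol in electronic energy to -40.1 kcal/mol with zero-point energy. Zero-point energy is what vibrations hold even at absolute zero; where two molecules join, part of their translation and rotation turns into new vibrations, which add to the product side's zero-point energy. Whatever the class, over 22,029 computed steps in which two molecules become one, the largest with 28 non-hydrogen atoms, +4.5 kcal/mol is the median correction, and from +3.4 kcal/mol to +5.6 kcal/mol lie four in five; so a step of no known class is estimated by its electronic reaction energy plus 4.5 kcal/mol, with 1.1 kcal/mol as the margin. That margin comes from the classes counted, most of them cycloadditions, and holds less often outside them. Set apart as this class, 71 counted steps show a median correction of +3.1 kcal/mol, with +2.5 kcal/mol to +4.1 kcal/mol for four in five; the step told here stands inside that range. To estimate the reaction energy with zero-point energy of a further step of this class, add 3.1 kcal/mol to its electronic reaction energy and allow 1.0 kcal/mol (how far that range reaches from its median); the margins told here describe the correction's spread, not the reaction energy's accuracy. This step by the coarser rule: -38.6 kcal/mol, against -40.1 kcal/mol from the calculation, a gap of 1.5 kcal/mol, outside that rule's margin of 1.1 kcal/mol. By the class's median, -43.1 kcal/mol plus 3.1 kcal/mol, the estimate for this step is -40.0 kcal/mol: a gap of 0.1 kcal/mol to the computed -40.1 kcal/mol, inside the class's margin of 1.0 kcal/mol; here the class's rule comes nearer. With the geometries unchanged, a better level, ωB97M-V/def2-TZVP, gives this step an electronic reaction energy of -53.3 kcal/mol.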